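Problem. The step to be analysed is `C[C:7](=O)[NH:6][C:3](C)(N)[NH2:5]>>[H]/[N:6]=[C:3](/C)N.C[C:7](=O)[NH2:5]`, in which one molecule gives two. How high is the barrier, and what is the reaction energy? The convention of the answer is this: what follows is electronic energy at B3LYP-D3/TZVP in the gas phase wherever nothing else is named, with each barrier counted from the reactant as the data set optimised it on its own. The energies are the RGD1 data set's own, at B3LYP-D3/TZVP; the set assigned the saddle point to this reaction with a trained classifier and reports no path followed from it at a DFT level; bond orders and charges are ours, at B3LYP-D3(BJ)/def2-SVP on the data set's geometries.

Solution. The work begins with the drawn structures. In the reactant `C[C:7](=O)[NH:6][C:3](C)(N)[NH2:5]` the acetyl carbon C7 is bonded to N6, and N6 is bonded to C3. The carbon C3 also carries a methyl group and two amino groups, one of which is N5. The products are `[H]/[N:6]=[C:3](/C)N` and `C[C:7](=O)[NH2:5]`. In the amide product C7 is bonded to N5, and in the other product N6 is doubly bonded to C3. Setting the two sides next to each other gives the list of changes. C7-N5 forms. C7-N6 breaks. N5-C3 breaks. C3-N6 rises to a double bond. The hydrogen counts on N5 and N6 are the same on both sides, so no hydrogen changes its place. The reacting atoms C7, N6, C3 and N5 form a ring of four atoms at the transition state.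

What would a solver expect from this picture alone? The forecaster reasoned that a transfer of an acyl group inside a ring of four atoms should be costly. It reasoned that the attacking nitrogen would meet the carbonyl carbon at a poor angle while the leaving bond stretches in the same ring. Some relief was expected from the product side, since the remaining amino group on C3 should conjugate with the new double bond. The forecaster thought that the carbonyl carbon would act as the electrophilic trigger, so that the new bond to N5 should be somewhat more advanced than the cleavage of N5 from C3. On this reasoning the forecaster guessed a barrier of the size it held typical of unassisted shifts of this kind, and it guessed a stretched length for each of the two bonds at N5.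

The geometry of the four-membered ring comes next. The saddle point shows lengths of 1.71 Å for C7-N5 and 1.62 Å for C7-N6 and 1.96 Å for N5-C3 at the transition state. For the forming bond, the forecast of 1.90 Å for C7-N5 came out 0.19 Å too long. For the breaking bond at the same nitrogen, the forecast of 1.95 Å for N5-C3 came out 0.01 Å too short, which counts as a hit.

How far has each bond come? A word on the measures: the bond orders are of Wiberg's kind, in the IAO basis and the charges are IAO charges, at B3LYP-D3(BJ)/def2-SVP on the data set's geometries. For the two bonds at N5, C7-N5 has made 53% of its change in bond order at the transition state, and N5-C3 has made 56% of its change in bond order. The comparison of these two is that N5-C3 and C7-N5 are about equally far along at the transition state. For the old amide bond, C7-N6 has made 40% of its change in bond order at the transition state, and at the transition state, N5-C3 is further along than C7-N6. The fourth side of the ring appears as C3-N6 with a bond order of 1.18 at the transition state. Over the whole ring, the three forming and breaking bonds have made 50% of their change in bond order on average, and this is a central transition state. The calculation also gives a synchronicity of 0.90 at the transition state.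

With the kind of saddle point settled, the height is the remaining question. The calculation gives a 55.2 kcal/mol barrier in electronic energy at B3LYP-D3/TZVP in the gas phase (above the reactant as the data set optimised it on its own). On this quantity, the blind forecast of 36.0 kcal/mol for the barrier in electronic energy at B3LYP-D3/TZVP in the gas phase (above the reactant as the data set optimised it on its own) came out 19.2 kcal/mol too low. For the balance between the two sides the calculation gives a reaction energy of 4.8 kcal/mol in electronic energy at B3LYP-D3/TZVP in the gas phase (between the molecules of the two sides, each as the data set optimised it on its own). For the back reaction of the two products the calculation gives a 50.4 kcal/mol reverse barrier in electronic energy at B3LYP-D3/TZVP in the gas phase (above the separate products, each as the data set optimised it on its own).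

The answer: a barrier of 55.2 kcal/mol in electronic energy at B3LYP-D3/TZVP in the gas phase (above the reactant as the data set optimised it on its own); a reaction energy of 4.8 kcal/mol in electronic energy at B3LYP-D3/TZVP in the gas phase (between the molecules of the two sides, each as the data set optimised it on its own).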